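Which groups sit at the reacting atoms? Take the drawing: `Fc1ccc([C@@H]2CC(NC=C2C(N(C[CH:9]=[CH2:4])c2c(C)cc(Cl)c(OCCO)[c:6]2)=O)=O)cc1>>[C@@H]1(c2ccc(F)cc2)CC(=O)NC=C1C(=O)N1c2c(C)cc(Cl)c(OCCO)[c:6]2[C@H:9]([CH2:4])C1`. C6 is the ring carbon with the open valence. It stands between the carbon bearing the ether oxygen of the hydroxyethoxy group and the carbon bearing the nitrogen. That nitrogen also carries an acyl group and the allyl chain, whose methylene group joins it to C9, and C9 is double-bonded to the terminal carbon C4. One bond forms, C9-C6. C4-C9 becomes a single bond, and C4 carries the open valence in the product.

In kind, the step is a closure of a five-membered ring by an aryl radical at an allyl group.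

What should one expect before any number is known? The forecaster reasoned that a reactive radical was being traded for a strong sigma bond, so the transition state should come early. The forming bond should then stay long at the saddle point. The closure should also be very fast, and freezing the rotations of the allyl chain should add an entropy penalty in free energy.

How far apart are the two carbons at the saddle point? The calculation returns C9-C6 of length 2.34 Å in the transition state. The forecast of 2.32 Å for C9-C6 ended up 0.02 Å too short. And the alkene carbons? They show C4-C9 measuring 1.33 Å in the path's first minimum, C4-C9 measuring 1.34 Å in the transition state and C4-C9 measuring 1.48 Å at the end of the path. The new ring bond appears as C9-C6 measuring 1.51 Å at the product end of the path.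

How high is the climb? Energies are gas-phase free energy (low modes after Grimme, 298 K, 1 atm), counted from the starting minimum. Energies and structures were computed with OrbMol v2 (a neural network potential). This closure has a barrier of 2.0 kcal/mol. The blind guess of 6.5 kcal/mol for the barrier lay 4.5 kcal/mol too high. What remains to be known is the balance of the step, and here the computation shows a reaction energy that comes to -36.0 kcal/mol between the path's two minima. The path was traced from one starting conformer. The potential was trained to match ωB97M-V in def2-TZVPD.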